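Look at the step as drawn, `C[C:1]1=[CH:4][C:7](=O)[CH:8]1O>>C/[C:1]([CH:4]=[C:7]=O)=[CH:8]\O`: C8-C7 has to break, no bond has to be made between atoms that were apart, and three bonds have to change their order, C8-C1, C1-C4 and C7-C4. The steps of its class are taken from two public data sets and computed anew: those in which the same pattern of bonds between the same elements forms, breaks and changes in order.

What is the starting molecule? It is a cyclobutenone, with a four-membered carbon ring made of C1, C4, C7 and C8. Walk round that ring with me. C1 carries a methyl group and has its double bond to C4. C4 carries one hydrogen and nothing else beyond the ring. C7 is the carbonyl carbon: its oxygen is doubly bonded to it, and its two ring neighbours are C4 and C8. C8 is the saturated ring carbon, carrying one hydrogen and a hydroxyl group, and it closes the ring through its bonds to C7 and C1.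

Which bond goes? C8-C7 joins the hydroxyl-bearing carbon to the carbonyl carbon, and that ring bond breaks. And the other three? C8-C1 rises to a double bond. C1-C4 drops to a single bond. C7-C4 rises to a double bond. No hydrogen shifts between atoms, and the methyl group stays on C1 and the hydroxyl group on C8. At the saddle point the reacting atoms form a ring of four atoms.

What do you have at the end? An open chain, with two new features: a ketene end at C7, which is doubly bonded to both C4 and its oxygen, and an enol at C8, whose hydroxyl group now stands on a doubly bonded carbon.

The geometries come from B3LYP-D3(BJ)/def2-SVP; the barriers, electronic energies in the gas phase, count from the minimum at the reactant end of the path. This step's barrier reads 22.1 kcal/mol at B3LYP/def2-SVP and 21.7 kcal/mol at B3LYP-D3(BJ)/def2-SVP, a move by -0.4 kcal/mol. Over 40 steps of the class, computed alike, that change has a median of -0.4 kcal/mol; its middle eight tenths run from -0.7 kcal/mol to -0.1 kcal/mol: this step lies inside that span. In eight of ten or more of these steps the class's median, added to the barrier at B3LYP/def2-SVP, gave the barrier at B3LYP-D3(BJ)/def2-SVP to within 0.3 kcal/mol: on a next step of the class computed alike allow for that much. For this step the sum is 21.7 kcal/mol and the barrier at B3LYP-D3(BJ)/def2-SVP 21.7 kcal/mol: 0.0 kcal/mol apart, within the allowance; with nothing added the two barriers lie 0.4 kcal/mol apart; this step is one of the 40 steps counted.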